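`C=C(C)[C@@H]1CC[C@H]2C[C:8](=[O:4])C[C@@H](C)[C@]2(C)C1.[FeH2:3]<-1<-2(<-[NH:5](CC[P:1]2(C(C)C)C(C)C)CC[P:2]1(C(C)C)C(C)C)<-[C-]#[O+]`

Both sides keep the fused rings of the ketone with their isopropenyl group, and H3a stays on Fe3. Here is the step I have to read.

`C=C(C)[C@@H]1CC[C@H]2C[C:8](=[O:4])C[C@@H](C)[C@]2(C)C1.[FeH2:3]<-1<-2(<-[NH:5](CC[P:1]2(C(C)C)C(C)C)CC[P:2]1(C(C)C)C(C)C)<-[C-]#[O+]>>C=C(C)[C@@H]1CC[C@H]2C[C@H:8]([O-:4])C[C@@H](C)[C@]2(C)C1.[FeH+:3]<-1<-2(<-[C-]#[O+])<-[P:2](C(C)C)(C(C)C)CC[NH:5]2CC[P:1]1(C(C)C)C(C)C`

The step is the shift of a hydride from a pincer complex of iron to a carbonyl group, as far as the ion pair. An arrow in the drawing is a bond whose two electrons come from the ligand. Behind both geometries and energies stands OrbMol v2 (a neural network potential). The two drawn molecules lie together as one complex at the start. The ligands of Fe3 at the start include carbon monoxide and an amine pincer with two diisopropylphosphino arms. Fe3 also carries H3b and H3a at the start. C8 carries O4 and sits between two ring methylene groups. I watch that carbon first. In the drawing C8-H3b forms, and Fe3-H3b breaks. At the end a new stereocentre stands at C8, O4 is an alkoxide and Fe3 is a cation. The drawing omits it, but at the end H3b is still held by Fe3 as well. H5 stays on N5, and at the end it holds O4 in an ion pair, and its own move was not followed. The complex was taken as a singlet throughout.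

The forecaster had the structures, the type of step, the method and a remark on the start, and no number. The forecaster took H3b and H3a to lie opposite each other on Fe3, each a strong donor, and judged Fe3-H3b weak, hydridic and ready to leave. It reckoned that the carbon monoxide would support the electron-poorer iron left behind (probably a mistake, as this π acceptor chiefly stabilises an electron-rich metal), while the phosphino arms kept the metal rich in electrons. It made H5 on N5 the key helper, with a hydrogen bond to O4 activating the carbonyl and then holding the growing alkoxide beside the cationic iron. It rated the ketone a moderate electrophile, with the ring substituents and the isopropyl groups adding a mild steric cost. It weighed the charge separation in the gas phase against the tight contact, the hydrogen bond and the strong new carbon-hydrogen bond, and it settled on a modestly uphill step. An uphill step, it reasoned, called for a slightly late saddle point.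

I turn to the calculated geometry. I take the atoms in motion first. C8-H3b measures 1.63 Å at the saddle, and Fe3-H3b reads 1.67 Å at the saddle point. Now I set the forecast beside those numbers. On C8-H3b at the transition state the forecaster gave 1.55 Å, which is 0.08 Å too short. The guess for Fe3-H3b in the transition structure, 1.72 Å, turned out 0.05 Å too long. Then I look at the helper and the carbonyl. O4···H5 is 1.91 Å at the transition state, and at the transition state N5-H5 reads 1.03 Å. O4-C8 is 1.25 Å in the transition structure. Next comes the rest of the shell around iron. At the saddle point Fe3-H3a measures 1.54 Å. At the transition state Fe3-N5 reads 2.07 Å, and Fe3-P1 is 2.19 Å in the transition state. Fe3-P2 is 2.23 Å in the transition structure. Bond lengths at the start and the end are left out, as too few were checked.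

Now the energies. OrbMol v2 aims to copy ωB97M-V/def2-TZVPD, and a small network taught at that level on similar steps corrected the electronic energies. Zero-point energy is missing from the electronic energies, while a hydrogen moves in this step. The scale is gas-phase electronic energy, from the first minimum. I find a saddle point 12.3 kcal/mol above the start. Only one starting conformer and arrangement of the partners was followed. The guess for the barrier, 12.0 kcal/mol, lay 0.3 kcal/mol too low. The second minimum sits 8.4 kcal/mol above the first, and that leaves 3.9 kcal/mol for the reverse step. The forecast of 6.0 kcal/mol for end minus start was 2.4 kcal/mol too low. The earlier and later steps of the cycle were not computed.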